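The reactant `C=C(O)CNC(C)N` is an open chain, drawn with labels as `C=[C:4](O)[CH2:1][NH:7][CH:6](C)[NH2:9]`. C4 is an alkene carbon that bears a hydroxyl group and carries a terminal methylene partner. The methylene carbon C1 joins C4 to the secondary amine nitrogen N7. N7 is bonded to C6, which bears a methyl group and the primary amino nitrogen N9, and H9 is a hydrogen on N9. The products are three molecules: the imine `[H]/[N:9]=[CH:6]\C`, the imine `[CH2:1]=[NH:7]` and the enol `C=[CH:4]O`. Reading the two sides against each other, N9-H9 breaks, C4-H9 forms, C6-N7 breaks and C1-C4 breaks. In the drawn structures C6-N9 rises to a double bond and C1-N7 rises to a double bond. The atoms C4, C1, N7, C6, N9 and H9 close a ring of six in the transition state, so the hydrogen can pass from one end of the chain to the other while the chain comes apart.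

From the structures alone, the forecaster reasoned that the lone pair on N9 would push toward C6 as H9 leaves. It therefore expected the hydrogen transfer to develop first and the loosening of C6-N7 to come close behind it. The forecaster thought that the carbon-carbon bond, as the strongest bond to be cut and the one with the least support from a neighbouring lone pair, would stretch only beyond the saddle point. The path should then run in two stages, with the carbon-carbon cleavage completing in the second. The forecaster argued that the breaking bonds would already be long at the saddle point, so that the transition state should be late. The forecaster also reasoned that two strong single bonds would be cut with limited compensation from the new double bonds, so the barrier should be of the size of a thermal retro-ene fragmentation.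

Two conventions are needed for following the path: unless something else is named, an energy here is an electronic energy at B3LYP-D3(BJ)/def2-SVP in the gas phase, and a barrier is counted from the minimum at the reactant end of the path, and the bond orders are of Wiberg's kind, in the IAO basis. The place to look near the start of the stretch is the ring itself, with the hydrogen still on its nitrogen: the calculation gives that at 24% of the stretch of the path in which the bonds change the electronic energy at B3LYP-D3(BJ)/def2-SVP in the gas phase is 53.6 kcal/mol above the minimum at the reactant end of the path, with C4-H9 at 1.76 Å (bond order 0.10), N9-H9 at 1.03 Å (0.81), C6-N7 at 1.53 Å (0.90), C1-C4 at 2.13 Å (0.61). The next question is where the top of the path stands. According to the calculation, the transition state lies at 42% of the stretch of the path in which the bonds change. C1-C4 has already lengthened before this, so the forecast that it would stretch only beyond the saddle point does not hold. The climb to that point comes out as a barrier of 75.8 kcal/mol in electronic energy above the minimum at the reactant end of the path at B3LYP-D3(BJ)/def2-SVP in the gas phase. A single-point energy on the same geometries gives a barrier of 82.6 kcal/mol in electronic energy above the minimum at the reactant end of the path at ωB97M-V/def2-TZVP//B3LYP-D3(BJ)/def2-SVP in the gas phase. On the height: the blind forecast of 48.0 kcal/mol for the barrier in electronic energy above the minimum at the reactant end of the path at B3LYP-D3(BJ)/def2-SVP in the gas phase came out 27.8 kcal/mol too low. On the position of the saddle point: the blind forecast that the transition state would be late does not hold: judged by how far the bond changes have come, the transition state is central.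

What remains is the sequence of the four bond changes. For the two bonds to the moving hydrogen the calculation finds that along the path N9-H9 and C4-H9 change together. For the two bonds of the chain, along the path C1-C4 changes before C6-N7. On the hydrogen transfer and the carbon-nitrogen cleavage: the blind forecast that N9-H9 would change before C6-N7 along the path has the numbers leaning in its favour: they put N9-H9 ahead in bond order, though not by enough on every measure for a firm call. On the course of the path as a whole: the forecast that the path would run in two stages does not hold: along the path the bonds change in one stage. Beyond the saddle point the thing to look at is the separation of the three fragments, and here the calculation gives that at 75% of the stretch of the path in which the bonds change the electronic energy at B3LYP-D3(BJ)/def2-SVP in the gas phase is 59.8 kcal/mol above the minimum at the reactant end of the path, with C4-H9 at 1.10 Å (bond order 0.82), N9-H9 at 1.79 Å (0.10), C6-N7 at 2.00 Å (0.25), C1-C4 at 2.61 Å (0.04).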